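How high is the barrier of the step `C/[CH:2]=[C:4](/C)N.C[NH:7][CH:6]=O>>C[CH:2]([CH:6]=O)[C:4](C)(N)[NH:7]C`, and what does its transition state look like?

At first sight the forecaster pictured a four-center insertion of the carbon-carbon double bond into the amide bond N7-C6. It expected the barrier to be pushed up on two counts: the geometry looked thermally forbidden, and the amide bond should be strongly stabilized by the lone pair on nitrogen. The forecaster reasoned that the amino group on C4 should push electron density toward C2, and that C6 should attract it as a carbonyl carbon. It reasoned that this polar help should lower the barrier relative to a purely pericyclic four-center process. It also expected the four-membered array and the lost stabilization of the amide to keep the barrier above ordinary addition barriers. The forecaster judged these influences against each other to reach one figure for the barrier. For the geometry the forecaster assumed that forming nitrogen-carbon bonds should be shorter at transition states than forming carbon-carbon ones. It therefore expected N7-C4 to be the shorter of the two new bonds at the saddle point, with C6-C2 the longer. It also expected a central transition state.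

Now to the calculation, where partner A is `C[NH:7][CH:6]=O`, which bears C6 and N7, and partner B is `C/[CH:2]=[C:4](/C)N`, which bears C2 and C4. Partner B carries a methyl group on C2, and both a methyl group and the amino group on C4. Partner A carries its methyl group on N7, and C6 is its carbonyl carbon. In the step, C6-C2 forms, N7-C4 forms, N7-C6 breaks and C4-C2 drops to a single bond. The product has the formyl group on C2, while C4 bears the amino group, a methyl group and N7. The reacting atoms form a ring of four atoms at the transition state.

The saddle point has a single imaginary frequency of 327i cm-1, and N7-C4 makes up 82% of the stretching of the three forming and breaking bonds in the imaginary mode. Along the path the bonds change in one stage.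

The geometry of that saddle point comes next. The optimised structure has C6-C2 measuring 1.65 Å at the transition state, and the forecast of 2.05 Å for C6-C2 was 0.40 Å too long. Beside it stands C6-C2 measuring 1.52 Å at the product end of the path. The second new bond appears with N7-C4 measuring 2.18 Å at the transition state; the forecast of 1.95 Å for N7-C4 was 0.23 Å too short. Its partner value is N7-C4 measuring 1.48 Å at the product end of the path. The breaking bond starts with N7-C6 measuring 1.36 Å at the reactant end of the path and stands at N7-C6 measuring 1.58 Å at the transition state.

The charges are IAO charges and the bond orders are of Wiberg's kind, in the IAO basis, at B3LYP-D3(BJ)/def2-SVP. The saddle point carries a C6-C2 bond order of 0.78 at the transition state, together with an N7-C4 bond order of 0.26 and an N7-C6 bond order of 0.79. C6-C2 has made 80% of its change in bond order, while N7-C4 has made 27% of its change in bond order. N7-C6 has made 37% of its change in bond order. The three forming and breaking bonds have made 48% of their change in bond order on average, and the structure has a synchronicity of 0.67 at the transition state. The blind forecast that the transition state would be central holds: the saddle point is central.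

The orbitals and the charges of the two molecules are the next matter. Across the pair, the gap from the HOMO of partner B to the LUMO of partner A at B3LYP-D3(BJ)/def2-SVP, 6.0 eV, is smaller than the gap from the HOMO of partner A to the LUMO of partner B at B3LYP-D3(BJ)/def2-SVP, 8.1 eV. At the saddle point, partner B has given up 0.45 e of charge at the transition state, and partner A has taken up 0.45 e of charge at the transition state.

What remains is the height of the step. Barriers are counted from the separated molecules; unless something else is named they are given in electronic energy, in the gas phase, at ωB97M-V/def2-TZVP//B3LYP-D3(BJ)/def2-SVP. Partner A arrives at the saddle point with an electronic distortion energy of partner A of 48.5 kcal/mol at B3LYP-D3(BJ)/def2-SVP in the gas phase. Partner B arrives there with an electronic distortion energy of partner B of 23.5 kcal/mol at B3LYP-D3(BJ)/def2-SVP in the gas phase. Against these two costs stands an electronic interaction energy of -34.5 kcal/mol between the two distorted partners at the transition state at B3LYP-D3(BJ)/def2-SVP in the gas phase. The 48.5 kcal/mol of electronic energy to distort partner A, the 23.5 kcal/mol of electronic energy to distort partner B and the electronic interaction energy of -34.5 kcal/mol between them add up to the barrier of 37.5 kcal/mol in electronic energy above the separated molecules at B3LYP-D3(BJ)/def2-SVP in the gas phase. The step as posed in the question faces a barrier of 39.3 kcal/mol in electronic energy above the separated molecules at ωB97M-V/def2-TZVP//B3LYP-D3(BJ)/def2-SVP in the gas phase, and the blind forecast of 48.0 kcal/mol for the barrier in electronic energy above the separated molecules at ωB97M-V/def2-TZVP//B3LYP-D3(BJ)/def2-SVP in the gas phase was 8.7 kcal/mol too high.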